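What sits on the reacting atoms? In the reactant `[H]/N=[C:7](/C)[NH:1]C[N:5]=[O:3]` the carbon C7 carries a methyl group, an imine nitrogen with its hydrogen, and the amine nitrogen N1. N1 bears one hydrogen and is tied through a methylene group to the nitroso nitrogen N5, which is drawn doubly bonded to O3.

Which bonds have to change? The product `[H]/N=[C:7](/C)[O:3][N:5]1C[NH:1]1` holds a ring of three atoms made of N1, the methylene carbon and N5. To get there, N1-N5 forms and C7-O3 forms, while N1-C7 breaks. The carbon fragment around C7 thus hangs on nitrogen in the reactant and on oxygen in the product. The four reacting atoms N1, C7, O3 and N5 make up a ring of four atoms at the saddle point.

What would one expect of the two bonds at C7? The forecaster reasoned that C7 is electrophilic, helped by an imine nitrogen that could take up electron density. The forecaster judged the nitroso oxygen a reasonable nucleophile, so it expected the carbon-oxygen bond to be the further advanced of the two at the saddle point. The forecaster thought that N1 should be a poor leaving group until N5 begins to bond to it. The breaking bond was therefore expected to be stretched yet still holding, and the forming bond was expected to be rather tight.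

How long are the three bonds at the saddle point? The calculation gives lengths of 1.57 Å for N1-N5 and 1.92 Å for C7-O3 and 1.79 Å for N1-C7 at the transition state. For the forming bond at carbon, the forecast of 1.75 Å for C7-O3 came out 0.17 Å too short. For the breaking one, the forecast of 2.05 Å for N1-C7 came out 0.26 Å too long.

How far has each bond come? A word on terms is needed here: by bond order is meant the Wiberg bond order in the IAO basis, by charge the IAO charge, at B3LYP-D3(BJ)/def2-SVP on the data set's geometries. On that scale N1-N5 has made 81% of its change in bond order at the transition state, and N1-C7 has made 52% of its change in bond order. For the bond to oxygen, C7-O3 has made 36% of its change in bond order. On the two bonds at C7: the blind forecast that C7-O3 would be further along than N1-C7 at the transition state does not hold: at the transition state, C7-O3 is less advanced than N1-C7. The ring-closing bond can be set beside the others as well: at the transition state, N1-C7 is less advanced than N1-N5, and the bond order of N1-N5 at the transition state, 0.83, is larger than that of C7-O3, 0.38.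

What of the nitroso bond, drawn double in the reactant and single in the product? The calculation gives an N5-O3 bond order of 1.13 at the transition state.

Where does the saddle point stand between the two sides? The calculation finds that on average the three forming and breaking bonds stand at 57% of their change in bond order, and this is a central transition state.

How high should the barrier be? The forecaster reasoned that a strong carbon-nitrogen bond has to break while a three-membered ring closes. It reasoned that three bonds reorganising at once would demand much distortion, so it expected a demanding climb.

The convention for energies comes now: unless something else is named, an energy here is an electronic energy at B3LYP-D3/TZVP in the gas phase, and a barrier is counted from the reactant as the data set optimised it on its own. The energies are the RGD1 data set's own, at B3LYP-D3/TZVP; the set assigned the saddle point to this reaction with a trained classifier and reports no path followed from it at a DFT level; bond orders and charges are ours, at B3LYP-D3(BJ)/def2-SVP on the data set's geometries. The calculation gives a barrier of 77.9 kcal/mol in electronic energy at B3LYP-D3/TZVP in the gas phase (above the reactant as the data set optimised it on its own). Against that number, the blind forecast of 45.0 kcal/mol for the barrier in electronic energy at B3LYP-D3/TZVP in the gas phase (above the reactant as the data set optimised it on its own) came out 32.9 kcal/mol too low.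

How do the two sides compare? The calculation gives a reaction energy of 29.6 kcal/mol in electronic energy at B3LYP-D3/TZVP in the gas phase (between the molecules of the two sides, each as the data set optimised it on its own). For the way back it gives a 48.3 kcal/mol reverse barrier in electronic energy at B3LYP-D3/TZVP in the gas phase (above the product as the data set optimised it on its own).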